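Read off `CC(C)(C)[N+:9](=[CH2:3])[O-:1].Br[C:6]#[CH:4]>>CC(C)(C)[N:9]1[CH2:3][CH:4]=[C:6](Br)[O:1]1`, the bonds to be made are C3-C4 and O1-C6, and no bond breaks outright as drawn. C3-N9 drops to a single bond. C4-C6 is a triple bond on the left and a double bond on the right. N9-O1 is drawn single on both sides.

As drawn, from left to right, this step is a 1,3-dipolar cycloaddition of a nitrone to an alkyne.

What are the two molecules? The nitrone is `CC(C)(C)[N+:9](=[CH2:3])[O-:1]`. Its reacting unit is the chain C3, N9, O1: C3 is a methylene end, double-bonded to N9; N9 carries the formal positive charge; and O1, bonded to N9 alone, carries the formal negative charge. The alkyne is `Br[C:6]#[CH:4]`, a chain of two carbons, C4 and C6, joined by a triple bond.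

What sits on the reacting atoms? N9 bears a tert-butyl group, joined through its quaternary carbon, and that group takes no part in the bond changes. C3 bears two hydrogens. On the alkyne the two ends differ: C4 bears one hydrogen, and C6 bears the bromine.

Which end of the nitrone meets which end of the alkyne? The methylene carbon C3 bonds to C4, the carbon with the hydrogen. The oxygen O1 bonds to C6, the carbon with the bromine. C3-C4 and O1-C6 form in the same step.

What comes out? The product is `CC(C)(C)[N:9]1[CH2:3][CH:4]=[C:6](Br)[O:1]1`, a five-membered ring that runs N9, C3, C4, C6, O1 and closes back to N9. The tert-butyl group is still on N9, now a neutral ring nitrogen, and O1 carries no formal charge either. C3 is a ring methylene between N9 and C4. The bromine is still on C6, which is now bonded to the ring oxygen O1 and double-bonded to C4, and C4 keeps its hydrogen.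

What shape does the path pass through? At the saddle point, the reacting atoms C3, C4, C6, O1 and N9 form a ring of five atoms.

At B3LYP-D3(BJ)/def2-SVP in the gas phase: electronic energies, counted from the complex of the two partners; a bond's progress is the share made of its change in Wiberg bond order between the path's two ends.

11.6 kcal/mol is the barrier, -48.9 kcal/mol the reaction energy.

The saddle point in numbers: C3-C4 2.23 Å (bond order 0.32) and O1-C6 2.14 Å (bond order 0.29).

29%: so far, on the mean, the two forming bonds have come at the saddle point; over 223 steps of the class, computed alike, the median is 31%, and the middle eight tenths run from 28% to 33%: this step lies at the lower edge of that span, within a point of its end.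

These steps split at their median reaction energy, -43.3 kcal/mol: the more downhill half has its saddle points at a median of 29%, the other half at 32%: in this class the bonds have come less far at the saddle points of the more downhill steps; this step is of the more downhill half.

Beside two other classes computed alike, from the most downhill on, each with its median reaction energy and the median of how far the bonds have come at its saddle points: this step's own class, 223 steps: -43.3 kcal/mol, 31%; 45 steps of the kind a 1,3-dipolar cycloaddition of an azimine to an alkene: -26.9 kcal/mol, 39%; 210 steps of the kind a Diels-Alder reaction of an azine with an alkene: -7.0 kcal/mol, 42%.

Eight of ten or more of the steps of this step's class keep within 3 points of its median; allow for as much on a next step of the class; less far the more downhill that next step is. At the more reliable ωB97M-V/def2-TZVP the median reaction energy for the Diels-Alder reaction of an azine with an alkene would be about -13 kcal/mol in place of -7.0 kcal/mol.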